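Let us start with what is on the board. We have `Fc1ccccc1[C:8]#[N+:6][S-:1]` and `C[CH:7]=[CH2:4]`. On one molecule C8 carries the fluorophenyl ring, with its fluorine on the ring position next to the point of attachment. C8 is joined to N6, which holds S1 at the far end of the chain. The formal negative charge is drawn on S1 and the formal positive charge on N6. On the other molecule C7 carries the methyl group and C4 is a bare methylene end.

So each molecule offers two ends, and there are two ways of joining them. One way is `Fc1ccccc1[C:8]#[N+:6][S-:1].C[CH:7]=[CH2:4]>>C[C@H:7]1[C:8](c2ccccc2F)=[N:6][S:1][CH2:4]1`. Here C8-C7 forms and S1-C4 forms, and we call this the substituted carbon at carbon path. The other way is `Fc1ccccc1[C:8]#[N+:6][S-:1].C[CH:7]=[CH2:4]>>C[C@H:7]1[S:1][N:6]=[C:8](c2ccccc2F)[CH2:4]1`. Here C8-C4 forms and S1-C7 forms, and this is the substituted carbon at sulfur path. On both paths C7-C4 drops to a single bond and C8-N6 drops to a double bond.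

The rings as drawn have five members on both sides: `C[C@@H]1CSN=C1c1ccccc1F` and `C[C@@H]1CC(c2ccccc2F)=NS1`. The two drawings differ in where the methyl-bearing carbon sits. On the substituted carbon at carbon path it lies next to the carbon with the aryl ring, and the methylene lies next to sulfur. On the substituted carbon at sulfur path it lies next to sulfur, and the methylene lies next to the carbon with the aryl ring.

What would one say from the drawings alone? The forecaster reasoned that the main orbital contact would run from the filled pi orbital of the alkene into the empty orbital of the chain. It reasoned that the methyl group would enlarge the coefficient on C4, and that the empty orbital would have its largest lobe on C8. The forecaster argued that matching the large lobes would pair C8 with C4 and leave S1 to bond to C7. The forecaster thought that the aryl ring on C8 should stay clear of the methyl group on C7. The forecaster expected that the substituted carbon at sulfur path would have the lower barrier.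

What follows is electronic energy at ωB97M-V/def2-TZVP on geometries from B3LYP-D3(BJ)/def2-SVP in the gas phase wherever nothing else is named, with each barrier counted from the separated molecules. The blind forecast that the substituted carbon at sulfur path would have the lower barrier does not hold: the barrier in electronic energy above the separated molecules at ωB97M-V/def2-TZVP//B3LYP-D3(BJ)/def2-SVP in the gas phase on the substituted carbon at carbon path, 10.5 kcal/mol, and that on the substituted carbon at sulfur path, 9.6 kcal/mol, are about the same.

Now we walk to each transition state in turn, and we want both lengths and bond orders for that. The bond orders are of Wiberg's kind, in the IAO basis, at B3LYP-D3(BJ)/def2-SVP. We take the pairing of C8 with C7 to begin with. The optimised structure has C8-C7 at 2.27 Å and S1-C4 at 2.69 Å at the transition state of the substituted carbon at carbon path. How far have these two bonds come? C8-C7 stands at 30% of its change in bond order, and S1-C4 stands at 28% of its change in bond order.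

We put the same two questions to the other side of the fork, where C8 meets C4. Here the calculation finds C8-C4 at 2.24 Å and S1-C7 at 2.78 Å at the transition state of the substituted carbon at sulfur path. And the bond orders? C8-C4 stands at 30% of its change in bond order, and S1-C7 stands at 25% of its change in bond order.

Where do these structures stand along their paths? The transition state is early in both paths.

Let us set the two barriers side by side, from their common zero. The barrier in electronic energy above the separated molecules at ωB97M-V/def2-TZVP//B3LYP-D3(BJ)/def2-SVP in the gas phase of the substituted carbon at sulfur path and that of the substituted carbon at carbon path lie 0.9 kcal/mol apart, which counts as about the same. What do we write on the board under the fork? The substituted carbon at sulfur path and the substituted carbon at carbon path lie too close to name a winner.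

What about the energy between the two sides of the reaction, the relaxed products against the starting molecules? The reaction energy in electronic energy between the separate, relaxed molecules of the two sides at ωB97M-V/def2-TZVP//B3LYP-D3(BJ)/def2-SVP in the gas phase on the substituted carbon at carbon path, -52.3 kcal/mol, and that on the substituted carbon at sulfur path, -53.3 kcal/mol, are about the same.

One more line goes on the board, for us to read beside the barriers we already have. The barrier in electronic energy above the separated molecules at B3LYP-D3(BJ)/def2-SVP in the gas phase on the substituted carbon at carbon path, 6.6 kcal/mol, is higher than that on the substituted carbon at sulfur path, 5.4 kcal/mol.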